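We put the step on the board: `C/[CH:4]=[CH:7]\O.[H]/N=[C:1](/C)[N:8](C)O>>[H]/N=[C:1](/C)[CH:4](C)[CH:7](O)[N:8](C)O`. The forecaster thought at once of a concerted addition of the N8-C1 single bond across the double bond of the enol.

Let us read what is drawn. C1 carries a methyl group, an imino nitrogen and N8, and N8 carries a methyl group and a hydroxyl group. In the other molecule, C4 carries a methyl group and C7 carries a hydroxyl group. C1-C4 forms, N8-C7 forms and N8-C1 breaks, while C7-C4 drops to a single bond. Those are the four atoms we have to watch.

The forecaster judged that four atoms moving together in this way would be orbitally unfavorable. It reasoned that stretching N8-C1 should turn C1 into an electrophilic center, with the imino nitrogen taking up electron density. The hydroxyl oxygen on C7 was thought to push electron density toward C4. The forecaster pictured the enol attacking C1 through C4, and it pictured C7 left as an oxocarbenium-like center for N8 to capture. That polarization should ease the step compared with a nonpolar four-center process, but it would still leave charge separation and a four-membered transition structure to pay for. From these costs the forecaster inferred a figure for the barrier. For the geometry, the forecaster expected N8-C1 to be stretched beyond a normal single bond and yet uncleaved at the transition state. It expected N8-C7 to be somewhat longer, since that bond should form on the carbon that takes on positive character last. The forecaster concluded that bond making and bond breaking should stand about equally advanced, with the transition state sitting centrally.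

Now we turn to the calculation and begin at the saddle point. The optimised structure has a single imaginary frequency of 524i cm-1, and the path has a single stage.

Let us start with the bond that has to go. We read N8-C1 at 1.38 Å at the reactant end of the path and then N8-C1 at 1.59 Å at the transition state. The forecast of 2.05 Å for N8-C1 came out 0.46 Å too long.

We move to the new bond at the nitrogen. We mark N8-C7 at 1.46 Å at the product end of the path and beside it N8-C7 at 1.77 Å at the transition state. The forecast of 2.15 Å for N8-C7 came out 0.38 Å too long. Side by side on the board, N8-C7 at the transition state, 1.77 Å, is longer than N8-C1, 1.59 Å. The remaining new bond shows C1-C4 at 1.53 Å at the product end of the path and C1-C4 at 2.20 Å at the transition state.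

Next we follow the motion along the imaginary mode. Of the stretching of the three forming and breaking bonds in the imaginary mode, C1-C4 makes up 51%, and of the stretching of the three forming and breaking bonds in the imaginary mode, N8-C7 makes up 42%. In the same mode, of the stretching of the three forming and breaking bonds in the imaginary mode, N8-C1 makes up 7%.

Lengths alone leave us short of a common measure for all these bonds, so we add one: by bond order is meant the Wiberg bond order in the IAO basis, by charge the IAO charge, at B3LYP-D3(BJ)/def2-SVP. The saddle point carries C1-C4 with a bond order of 0.34 at the transition state, N8-C7 with a bond order of 0.57 and N8-C1 with a bond order of 0.77. Beside them on the board we write C7-C4 with a bond order of 1.19.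

How far has each bond come? C1-C4 has covered 35% of the way to its product bond order, while N8-C7 has covered 59% of the way to its product bond order. N8-C7 is ahead, so the forecaster's picture of C4 attacking C1 before N8 captures C7 does not hold. N8-C1 has covered 33% of the way to its product bond order, and at the transition state, C1-C4 and N8-C1 are about equally far along. On average the three forming and breaking bonds stand at 42% of their change in bond order at the transition state, and the blind forecast that the transition state would be central holds: this is a central transition state.

It helps now to name the two molecules: partner A is `[H]/N=[C:1](/C)[N:8](C)O`, which bears C1 and N8, and partner B is `C/[CH:4]=[CH:7]\O`, which bears C4 and C7. We take the charges atom by atom, each with its two values. On partner B we write C4 with a charge of -0.20 e at the reactant end of the path and C4 with a charge of -0.37 e at the transition state. Its other reacting carbon gives C7 with a charge of 0.04 e at the reactant end of the path and C7 with a charge of 0.19 e at the transition state. On partner A we find C1 with a charge of 0.25 e at the reactant end of the path and C1 with a charge of 0.24 e at the transition state. Its nitrogen gives N8 with a charge of -0.02 e at the reactant end of the path and N8 with a charge of 0.07 e at the transition state.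

That leaves the energy, and we fix the convention here: barriers are counted from the separated molecules; unless something else is named they are given in electronic energy, in the gas phase, at ωB97M-V/def2-TZVP//B3LYP-D3(BJ)/def2-SVP. We bend each molecule into its saddle-point shape and then bring the two into contact. The 25.6 kcal/mol of electronic energy to distort partner A, the 20.3 kcal/mol of electronic energy to distort partner B and the electronic interaction energy of 2.5 kcal/mol between them add up to the barrier of 48.4 kcal/mol in electronic energy above the separated molecules at B3LYP-D3(BJ)/def2-SVP in the gas phase. The calculation's final figure for the climb is a barrier of 53.7 kcal/mol in electronic energy above the separated molecules at ωB97M-V/def2-TZVP//B3LYP-D3(BJ)/def2-SVP in the gas phase. The blind forecast of 38.0 kcal/mol for the barrier in electronic energy above the separated molecules at ωB97M-V/def2-TZVP//B3LYP-D3(BJ)/def2-SVP in the gas phase came out 15.7 kcal/mol too low.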